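`COC(=O)C[N+:8](=[CH2:4])[O-:3].FC(F)(F)C(F)(F)[CH:9]=[CH2:1]`

The ring in which the bonds change holds five atoms, O3, N8 and C4 of one molecule and C1 and C9 of the other, in the step `COC(=O)C[N+:8](=[CH2:4])[O-:3].FC(F)(F)C(F)(F)[CH:9]=[CH2:1]>>COC(=O)C[N:8]1[CH2:4][CH2:1][C@H:9](C(F)(F)C(F)(F)F)[O:3]1`. The step drawn here, read from left to right, is a 1,3-dipolar cycloaddition of a nitrone to an alkene. On the left, N8 carries a formal positive charge, O3 a formal negative charge, and a methylene linked to the ester group stands on N8. C9 carries the pentafluoroethyl group, and C1 is the bare methylene end of the alkene. Two new bonds close the ring: C4-C1 and O3-C9. C4-N8 drops to a single bond, and C1-C9 drops to a single bond. The drawn product is a neutral ring, with oxygen joined to the carbon that bears the pentafluoroethyl group. The transition state is exo.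

How high is the climb to this saddle point? What becomes of that figure when the kind of energy changes, and what becomes of it when the method changes on the same geometries? The setting, unless another is named: electronic energy, ωB97M-V/def2-TZVP//B3LYP-D3(BJ)/def2-SVP, the gas phase, with a barrier measured from the separated molecules. In that setting, the calculation arrives at a 9.7 kcal/mol barrier in electronic energy above the separated molecules at ωB97M-V/def2-TZVP//B3LYP-D3(BJ)/def2-SVP in the gas phase.

The first correction to the bare electronic energy is the zero-point energy, and with it the saddle point stands at an 11.4 kcal/mol barrier in electronic energy with zero-point energy above the separated molecules at ωB97M-V/def2-TZVP//B3LYP-D3(BJ)/def2-SVP in the gas phase. The enthalpy of activation is the difference in heat content, at constant pressure, between the transition state and the separated reactants. The next entry on the ladder is a 10.8 kcal/mol barrier in enthalpy above the separated molecules at ωB97M-V/def2-TZVP//B3LYP-D3(BJ)/def2-SVP in the gas phase. Free energy then brings a 24.5 kcal/mol barrier in free energy (harmonic, 1 atm) above the separated molecules at ωB97M-V/def2-TZVP//B3LYP-D3(BJ)/def2-SVP in the gas phase. The treatment of the low modes is the next choice, and it leads to a 25.7 kcal/mol barrier in free energy (low modes after Grimme, 1 atm) above the separated molecules at ωB97M-V/def2-TZVP//B3LYP-D3(BJ)/def2-SVP in the gas phase. A change of standard state brings a 22.6 kcal/mol barrier in free energy (harmonic, 1 M) above the separated molecules at ωB97M-V/def2-TZVP//B3LYP-D3(BJ)/def2-SVP in the gas phase. With both choices in place, the figure is a 23.8 kcal/mol barrier in free energy (low modes after Grimme, 1 M) above the separated molecules at ωB97M-V/def2-TZVP//B3LYP-D3(BJ)/def2-SVP in the gas phase.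

The same ladder can be climbed at the level of the geometries. There, at B3LYP-D3(BJ)/def2-SVP in the gas phase, electronic energy with zero-point energy in place of electronic energy raises the barrier, counted from the separated molecules, by 1.7 kcal/mol. For the first of the free energies, at B3LYP-D3(BJ)/def2-SVP in the gas phase, free energy (harmonic, 1 atm) in place of electronic energy raises the barrier, counted from the separated molecules, by 14.8 kcal/mol. The change of standard state has its own entry: at B3LYP-D3(BJ)/def2-SVP in the gas phase, free energy (harmonic, 1 M) in place of electronic energy raises the barrier, counted from the separated molecules, by 12.9 kcal/mol. With the low modes treated differently, at B3LYP-D3(BJ)/def2-SVP in the gas phase, free energy (low modes after Grimme, 1 atm) in place of electronic energy raises the barrier, counted from the separated molecules, by 16.0 kcal/mol. The last entry of this ladder is this: at B3LYP-D3(BJ)/def2-SVP in the gas phase, free energy (low modes after Grimme, 1 M) in place of electronic energy raises the barrier, counted from the separated molecules, by 14.1 kcal/mol.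

The method can now change while the structures stay in place. On the geometries optimised at B3LYP-D3(BJ)/def2-SVP, the saddle point's and those of the minima on both sides, the barrier in electronic energy above the separated molecules in the gas phase comes to 2.4 kcal/mol at B3LYP-D3(BJ)/def2-SVP, 9.2 kcal/mol at B3LYP-D3(BJ)/def2-TZVP, 8.0 kcal/mol at M06-2X/6-311+G(d,p), 5.7 kcal/mol at ωB97X-D/def2-SVP and 9.7 kcal/mol at ωB97M-V/def2-TZVP. Each of these has its own distance from the level of the geometries. For the first comparison, in electronic energy in the gas phase, the change from B3LYP-D3(BJ)/def2-SVP to B3LYP-D3(BJ)/def2-TZVP//B3LYP-D3(BJ)/def2-SVP raises the barrier, counted from the separated molecules, by 6.8 kcal/mol. For the second, in electronic energy in the gas phase, the change from B3LYP-D3(BJ)/def2-SVP to M06-2X/6-311+G(d,p)//B3LYP-D3(BJ)/def2-SVP raises the barrier, counted from the separated molecules, by 5.6 kcal/mol. For the third, in electronic energy in the gas phase, the change from B3LYP-D3(BJ)/def2-SVP to ωB97X-D/def2-SVP//B3LYP-D3(BJ)/def2-SVP raises the barrier, counted from the separated molecules, by 3.3 kcal/mol.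

The path ends at the ring. The step has a reaction energy that comes to -31.1 kcal/mol in electronic energy between the minima at the two ends of the path at ωB97M-V/def2-TZVP//B3LYP-D3(BJ)/def2-SVP in the gas phase. The same path has a reaction energy that comes to -26.4 kcal/mol in electronic energy between the minima at the two ends of the path at B3LYP-D3(BJ)/def2-SVP in the gas phase.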